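Student: How high is the barrier for this exchange, and what does its transition state look like?

Tutor: On seeing `[NH:5]=[CH2:9].CC(C)[CH:3]([NH2:1])[CH2:7]O>>O[CH2:7][CH2:9][NH2:5].[H]/[N:1]=[CH:3]/C(C)C`, the forecaster thought of a group transfer of the ene type, with a carbon-carbon single bond where such a transfer usually breaks a bond to hydrogen. Let us read the drawing slowly. Partner A is `CC(C)[CH:3]([NH2:1])[CH2:7]O`, which bears N1, H1, C3 and C7, and partner B is `[CH2:9]=[NH:5]`, which bears N5 and C9. C3 carries N1, the isopropyl group and C7, and C7 carries the hydroxyl group. Partner B holds the double bond between C9 and N5. C7-C9 and N5-H1 form. C3-C7 and N1-H1 break. C3-N1 rises to a double bond, and C9-N5 drops to a single bond. At the transition state the reacting atoms make a ring of six atoms: N1, H1, N5, C9, C7 and C3.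

What would such a step cost? The forecaster reasoned that the lone pair on N1 would push into the weakening C3-C7 bond and supply the main driving force. It reasoned that the hydroxyl on C7 should do little to help the carbon that moves. It judged that the isopropyl group on C3 should offer some stabilisation as C3 took on its new double bond. The forecaster assumed that passing the proton between two nitrogens would keep the charge separation small. The forecaster argued that breaking a carbon-carbon single bond without anionic activation should be costly, and that a hydrogen transfer should cost much less. It expected the barrier to carry that cost.

And the shape? The forecaster pictured C3-C7 as stretched but still short of cleavage at the transition state. It expected N1-H1 to be elongated, with H1 roughly shared between N1 and N5. The forecaster reasoned that a strong breaking bond and a partly formed new carbon-carbon bond should put the transition state near the middle of the path.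

Now we can turn to the calculation: what follows is electronic energy at B3LYP-D3(BJ)/def2-SVP in the gas phase wherever nothing else is named, with each barrier counted from the complex of the two partners. It locates a saddle point with a single imaginary frequency of 681i cm-1, and the path runs in one stage. The step carries a barrier in electronic energy above the complex of the two partners at B3LYP-D3(BJ)/def2-SVP in the gas phase that comes to 72.3 kcal/mol. The blind forecast of 42.0 kcal/mol for the barrier in electronic energy above the complex of the two partners at B3LYP-D3(BJ)/def2-SVP in the gas phase came out 30.3 kcal/mol too low. The step as a whole has a reaction energy of -0.4 kcal/mol in electronic energy between the minima at the two ends of the path at B3LYP-D3(BJ)/def2-SVP in the gas phase.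

How is that climb shared between the partners? The electronic distortion energy of partner A at B3LYP-D3(BJ)/def2-SVP in the gas phase, 85.8 kcal/mol, is larger than that of partner B, 7.1 kcal/mol. Set against this is an electronic interaction energy of -28.3 kcal/mol between the two distorted partners at the transition state at B3LYP-D3(BJ)/def2-SVP in the gas phase.

Which pair of frontier orbitals sits closer? Partner A offers the HOMO of partner A at -6.3 eV, and partner B offers the LUMO of partner B at -0.4 eV. The gap from the HOMO of partner A to the LUMO of partner B, 5.9 eV, is smaller than the gap from the HOMO of partner B to the LUMO of partner A, 8.3 eV.

Now the lengths, taken one bond at a time, beginning with the carbon-carbon bond that breaks. The path takes it from a C3-C7 distance of 1.54 Å at the reactant end of the path to a C3-C7 distance of 2.50 Å at the transition state. The forecast of 2.10 Å for C3-C7 came out 0.40 Å too short. The bond that gives up H1 comes next. Here the path has an N1-H1 distance of 1.02 Å at the reactant end of the path and an N1-H1 distance of 1.13 Å at the transition state. The forecast of 1.25 Å for N1-H1 came out 0.12 Å too long.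

The bonds on the receiving side deserve a look as well. The transition state has a C7-C9 distance of 2.25 Å and an N5-H1 distance of 1.47 Å. H1 thus sits closer to N1 than to N5, less evenly shared than the forecaster expected. The product end of the path has a C7-C9 distance of 1.53 Å at the product end of the path and an N5-H1 distance of 1.02 Å.

What moves in the imaginary mode? N5-H1 makes up 60% of the stretching of the four forming and breaking bonds in the imaginary mode, and N1-H1 makes up 24% of the stretching of the four forming and breaking bonds in the imaginary mode. C7-C9 makes up 9% of the stretching of the four forming and breaking bonds in the imaginary mode, and C3-C7 makes up 6% of the stretching of the four forming and breaking bonds in the imaginary mode.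

One more measure remains, and it speaks to the shape you asked about. Bond orders are Wiberg bond orders in the IAO basis and charges are IAO charges. Among the breaking bonds, the bond order of C3-C7 at the transition state, 0.30, is smaller than that of N1-H1, 0.61. Among the forming bonds, the bond order of N5-H1 at the transition state, 0.29, is smaller than that of C7-C9, 0.40. The remaining pair shows C3-N1 with a bond order of 1.49 at the transition state and C9-N5 with a bond order of 1.57.

How far has each bond come? C3-C7 has made 70% of its change in bond order, and N1-H1 has made 36% of its change in bond order. C7-C9 has made 40% of its change in bond order, and N5-H1 has made 33% of its change in bond order. On average the four forming and breaking bonds stand at 45% of their change in bond order, with a synchronicity of 0.81 at the transition state. As for the place of the transition state on the path, the blind forecast that the transition state would be central holds: the transition state is central. On the same geometries the more reliable ωB97M-V/def2-TZVP puts this step's barrier about 13 kcal/mol higher than B3LYP-D3(BJ)/def2-SVP does, which would make it about 85 kcal/mol.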